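Groups at the reacting atoms, as drawn, in `C=CC[N+:4](=[CH2:6])[O-:5].FC(F)(F)C(F)(F)[CH:9]=[CH2:1]>>C=CC[N:4]1[CH2:6][CH2:1][C@H:9](C(F)(F)C(F)(F)F)[O:5]1`: an allyl group on N4, a pentafluoroethyl group on C9, and hydrogens alone on C6 and C1 beyond their bonds to the reacting partners.

As drawn, from left to right, this step is a 1,3-dipolar cycloaddition of a nitrone to an alkene.

The nitrone is `C=CC[N+:4](=[CH2:6])[O-:5]`. N4 carries a formal positive charge, O5 a formal negative charge, and N4 is double-bonded to the methylene carbon C6. The remaining substituent on N4 is the allyl group, and its carbon-carbon double bond stands unchanged on both sides of the reaction. The alkene is `[CH2:1]=[CH:9]C(F)(F)C(F)(F)F`, with its double bond between C1 and C9. C1 is a bare methylene end with two hydrogens. C9 bears one hydrogen and the pentafluoroethyl group, whose carbon attached to C9 holds two fluorines and whose terminal carbon holds three.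

Two bonds form: C6-C1 and O5-C9. The methylene end of the nitrone joins the methylene end of the alkene, and the oxygen joins the carbon that bears the fluorinated chain. C6-N4 drops to a single bond, and C1-C9 drops to a single bond. N4-O5 is drawn as a single bond on both sides, so the drawing gives it no change. The transition state is exo, with the reacting atoms in a ring of five atoms.

The product is `C=CC[N:4]1[CH2:6][CH2:1][C@H:9](C(F)(F)C(F)(F)F)[O:5]1`. New in it is a saturated ring of five atoms that holds the nitrogen and oxygen bonded to each other, and both formal charges are gone. N4 keeps the allyl group, and C9 is now a stereocentre bearing hydrogen, O5 and the pentafluoroethyl group.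

Counted from the separated molecules: electronic energies, gas phase, geometries from B3LYP-D3(BJ)/def2-SVP throughout.

Between B3LYP/def2-SVP and B3LYP-D3(BJ)/def2-SVP this step's barrier moves by -7.3 kcal/mol: from 11.0 kcal/mol to 3.7 kcal/mol.

The 299 steps of its class computed alike show -8.6 kcal/mol in the median for that change, eight of ten between -10.1 kcal/mol and -7.3 kcal/mol: this step lies at the upper edge of that span.

For a next step of this class computed alike: add the class's median to the barrier at B3LYP/def2-SVP and allow for 1.5 kcal/mol: so near the sum came to the barrier at B3LYP-D3(BJ)/def2-SVP in eight of ten or more of these steps.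

For this step too the sum came within the allowance: 2.4 kcal/mol, 1.3 kcal/mol from its barrier at B3LYP-D3(BJ)/def2-SVP.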